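Start with what the forecaster could see, and what stayed hidden. Visible were the drawn structures, the list of bonds that change, and the method to be used; hidden was every number of the calculation. The reactant is `CCC/[C:5]([CH3:7])=[N:1]\[OH2+:4]`, a cation whose nitrogen N1 carries a water unit through O4. The products are `CCCC#[N+]C` and `O`. Read the whole change as `CCC/[C:5]([CH3:7])=[N:1]\[OH2+:4]>>CCC[C:5]#[N+:1][CH3:7].[OH2:4]`. What must happen? The methyl carbon C7 leaves C5 and ends on N1, and O4 departs as water. In labels: C7-N1 forms, C7-C5 breaks, N1-O4 breaks.

How did the forecast run from there? The forecaster reasoned that neutral water would be an excellent leaving group on nitrogen. It reasoned that the reactant should already be high in energy, with a weak nitrogen-oxygen bond, and that the product cation should be stabilised. The forecaster thought a methyl group would have no special talent for bridging, so it expected a barrier above what an aryl migrant would give. For the geometry, the forecaster pictured C7 roughly midway between its old and new partner. It expected the nitrogen-oxygen bond to be stretched yet still close. The forecaster judged that breaking and forming would be about equally advanced, so the saddle point should lie in the middle of the path.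

Now to the optimised saddle point, which has a single imaginary frequency of 356i cm-1. Where does the migrating methyl carbon stand? The structure shows C7-N1 measuring 1.88 Å at the transition state. The forecast of 2.05 Å for C7-N1 came out 0.17 Å too long. For its old bond, you find C7-C5 measuring 1.51 Å at the reactant end of the path, and then C7-C5 measuring 1.74 Å at the transition state.

And the water? You start from N1-O4 measuring 1.63 Å at the reactant end of the path, and the saddle point has N1-O4 measuring 2.54 Å at the transition state. On that distance: the forecast of 1.95 Å for N1-O4 came out 0.59 Å too short.

How high is the climb? A word on conventions comes here: the level is ωB97M-V/def2-TZVP//B3LYP-D3(BJ)/def2-SVP in the gas phase and the energies are given in electronic energy, unless something else is named; a barrier is counted from the minimum at the reactant end of the path. The calculation gives a barrier in electronic energy above the minimum at the reactant end of the path at ωB97M-V/def2-TZVP//B3LYP-D3(BJ)/def2-SVP in the gas phase that comes to 4.8 kcal/mol. The blind forecast of 14.0 kcal/mol for the barrier in electronic energy above the minimum at the reactant end of the path at ωB97M-V/def2-TZVP//B3LYP-D3(BJ)/def2-SVP in the gas phase came out 9.2 kcal/mol too high. Beyond the saddle point you arrive at a reaction energy in electronic energy between the minima at the two ends of the path at ωB97M-V/def2-TZVP//B3LYP-D3(BJ)/def2-SVP in the gas phase that comes to -46.7 kcal/mol.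

How far has each bond come at the top? For what follows, the charges are IAO charges and the bond orders are of Wiberg's kind, in the IAO basis, at B3LYP-D3(BJ)/def2-SVP. Take the departing water: N1-O4 has made 94% of its change in bond order at the transition state. For the methyl carbon's two bonds, C7-N1 has made 41% of its change in bond order, and C7-C5 has made 47% of its change in bond order. Against the guess that breaking and forming would be about equally advanced, the breaking of N1-O4 runs ahead of the forming of C7-N1. You can set the two breaking bonds side by side: the bond order of C7-C5 at the transition state, 0.55, is larger than that of N1-O4, 0.05. Look at the oxygen as well, which goes from O4 with a charge of -0.33 e at the reactant end of the path to O4 with a charge of -0.67 e at the transition state. The overall figure: on average the three forming and breaking bonds stand at 60% of their change in bond order. As for the place of the saddle point on the path, the blind forecast that the transition state would be central does not hold: the saddle point is late.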